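Look at what sits on the reacting atoms in `FC(F)(F)[C:8]#[N+:3][O-:2].CCN(C)[C:6]#[N:1]>>CCN(C)[c:6]1[o:2][n:3][c:8](C(F)(F)F)[n:1]1`. C8 carries a trifluoromethyl group, and C6 carries an amino nitrogen with one ethyl and one methyl group. The step drawn here, read from left to right, is a 1,3-dipolar cycloaddition of a nitrile oxide to a nitrile. What are the two molecules on the left? `[O-:2][N+:3]#[C:8]C(F)(F)F` is the nitrile oxide: you read the chain C8, N3, O2, with a triple bond between C8 and N3, a formal plus charge on N3 and a formal minus charge on O2. `CCN(C)[C:6]#[N:1]` is the nitrile, with its triple bond between C6 and N1. And on the right? You find one neutral molecule, `CCN(C)[c:6]1[n:1][c:8](C(F)(F)F)[n:3][o:2]1`, which holds a single five-membered ring and has no formal charges. Which bonds are new? There are two: C8-N1 forms, joining the carbon of the nitrile oxide to the nitrogen of the nitrile, and O2-C6 forms, joining the oxygen of the nitrile oxide to the carbon of the nitrile. Which bonds are gone? None between the labelled atoms: C8-N3 and N1-C6 are triple bonds on the left and ring bonds on the right. Follow the ring with your finger: C6, O2, N3, C8, N1, and back to C6. All energies are electronic energies in the gas phase; by reaction energy is meant the difference between the separate, relaxed molecules of the two sides; both levels are run on one set of geometries, from B3LYP-D3(BJ)/def2-SVP. For this step the calculation gives a reaction energy of -69.2 kcal/mol at B3LYP-D3(BJ)/def2-SVP and of -63.1 kcal/mol at B3LYP-D3(BJ)/def2-TZVP; that is a shift of +6.1 kcal/mol. Over 66 counted steps of this class, the shift has its median at +5.7 kcal/mol; +4.7 kcal/mol to +6.2 kcal/mol holds eight of ten; among those counted, this step lies inside that span. For a further step in this class, add 5.7 kcal/mol to its reaction energy at B3LYP-D3(BJ)/def2-SVP to estimate the one at B3LYP-D3(BJ)/def2-TZVP, usually to within 1.0 kcal/mol, as far as that span reaches from the median; it is the shift's spread that the margin measures: how near either level comes to the true value is another matter. This step by the rule: -69.2 kcal/mol plus 5.7 kcal/mol comes to -63.5 kcal/mol, where B3LYP-D3(BJ)/def2-TZVP gives -63.1 kcal/mol; the difference, 0.4 kcal/mol, is inside the margin.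

How often such an estimate holds was counted on some computed cases of the class; for further cases it may hold less often.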